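Take a look with me at the reaction as drawn: `C(COC(=O)C)C[C@@H](C1[C@H]([C@@H]2[C:3](=[CH2:9])C(=O)O[C@@H]2CC=1C)OC(=O)CN1CCCC1)C.C1[CH:4]CCCC1>>C1[C@@H]2[C@@H]([C:3](C(=O)O2)[CH2:9][CH:4]2CCCCC2)[C@@H](C(=C1C)[C@@H](C)CCCOC(C)=O)OC(=O)CN1CCCC1`. What sits on the reacting atoms? C9 is a terminal methylene group, with two hydrogens and a double bond to C3. C3 is a ring atom: it is bonded to a carbonyl carbon on one side and to a ring-fusion carbon on the other. That ring is a five-membered cyclic ester, fused to a six-membered carbocycle. On the other partner, C4 is the carbon of the cyclohexyl radical that bears the unpaired electron, and it carries one hydrogen and two ring methylene neighbours.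

The change drawn is an attack of a carbon radical at the unsubstituted end of an alkene that bears a carbonyl group.

Which bonds change, then? You can read that off both sides: C9-C4 forms, and C9-C3 turns into a single bond. No atom leaves either partner. In the product, the unpaired electron sits on C3, next to the carbonyl carbon.

Now picture the transition state. How close is C4 to C9 there, and what has become of the double bond? The computed structure has C9-C4 of length 2.39 Å in the transition structure, alongside C9-C3 measuring 1.34 Å in the transition structure. Compare the drawn alkene: the substrate has C9-C3 of length 1.32 Å at the path's start. On the other side of the reaction you find C9-C4 of length 1.55 Å at the product end of the path, with C9-C3 at 1.48 Å at the path's end.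

How high is the climb, and where does the step finish? For the energies, numbers mean gas-phase free energy (1 atm, 298 K, Grimme's treatment of low modes), counted from the partners' complex. The origin of both energies and geometries is a neural network potential, OrbMol v2. The substrate and the cyclohexyl radical face a 4.2 kcal/mol barrier. The step comes out with a reaction energy of -27.6 kcal/mol, between the path's two minima. Just one starting conformer and arrangement of the partners was followed. The potential imitates ωB97M-V with def2-TZVPD.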